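Two neutral molecules enter this step. `COc1ccccn1` is a six-membered ring with one nitrogen. In `COc1cccc[n:9]1` that nitrogen is N9, which carries no substituent, and one of the two ring carbons bonded to it bears the methoxy group. In `C/C=C/[CH2:6][Cl:5]` the carbon C6 is a methylene bonded to Cl5 on one side and to a trans double bond on the other, and that double bond ends in a methyl group. The reaction as drawn is `COc1cccc[n:9]1.C/C=C/[CH2:6][Cl:5]>>C/C=C/[CH2:6][n+:9]1ccccc1OC.[Cl-:5]`. As drawn, from left to right, this step is a Menshutkin-type alkylation of an azine at nitrogen by an alkyl halide. Two bonds change: N9-C6 forms and C6-Cl5 breaks. On the right, N9 bears a positive formal charge and Cl5 stands apart as chloride, so two neutral species become a cation and an anion.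

From the structures one would expect two opposing influences on the barrier. The forecaster reasoned that the double bond beside C6 would lower the barrier against a saturated primary chloride. It expected the methoxy group beside N9 to weaken the nitrogen as a nucleophile. The forecaster concluded that these effects would roughly cancel. The barrier was expected to sit close to that of a plain pyridine attacking a primary alkyl chloride in a polar solvent. The forecaster argued that two neutral molecules giving two ions would on their own lie uphill. It expected the surrounding medium to stabilise both ions and the methoxy group to help the cation. The forecaster concluded that the step should be exothermic.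

How high is the barrier, and in which kind of energy? Energies are given in electronic energy at ωB97M-V/def2-TZVP//B3LYP-D3(BJ)/ma-def2-SVP (with p functions on hydrogen) in a conductor-like polarizable continuum model of acetonitrile, unless something else is named, and a barrier is counted from the separated molecules; the geometries were optimised in that medium too. For the saddle point of this step, the calculation gives a barrier in electronic energy above the separated molecules at ωB97M-V/def2-TZVP//B3LYP-D3(BJ)/ma-def2-SVP (with p functions on hydrogen) in a conductor-like polarizable continuum model of acetonitrile that comes to 18.6 kcal/mol. The blind forecast of 23.0 kcal/mol for the barrier in electronic energy above the separated molecules at ωB97M-V/def2-TZVP//B3LYP-D3(BJ)/ma-def2-SVP (with p functions on hydrogen) in a conductor-like polarizable continuum model of acetonitrile came out 4.4 kcal/mol too high.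

Zero-point energy is the vibrational energy that a molecule retains even in its lowest state. With that term included, the step has a barrier in electronic energy with zero-point energy above the separated molecules at ωB97M-V/def2-TZVP//B3LYP-D3(BJ)/ma-def2-SVP (with p functions on hydrogen) in a conductor-like polarizable continuum model of acetonitrile that comes to 18.7 kcal/mol. Enthalpy comes next, with a barrier in enthalpy above the separated molecules at ωB97M-V/def2-TZVP//B3LYP-D3(BJ)/ma-def2-SVP (with p functions on hydrogen) in a conductor-like polarizable continuum model of acetonitrile that comes to 19.1 kcal/mol. Going from electronic energy to enthalpy at B3LYP-D3(BJ)/ma-def2-SVP (with p functions on hydrogen) in a conductor-like polarizable continuum model of acetonitrile moves the barrier, counted from the separated molecules, by 0.5 kcal/mol, which counts as about the same.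

The step of real consequence is the one to free energy, which brings a barrier in free energy (harmonic, 1 atm) above the separated molecules at ωB97M-V/def2-TZVP//B3LYP-D3(BJ)/ma-def2-SVP (with p functions on hydrogen) in a conductor-like polarizable continuum model of acetonitrile that comes to 29.1 kcal/mol. Going from electronic energy to free energy (harmonic, 1 atm) at B3LYP-D3(BJ)/ma-def2-SVP (with p functions on hydrogen) in a conductor-like polarizable continuum model of acetonitrile raises the barrier, counted from the separated molecules, by 10.5 kcal/mol. The treatment of low modes is the next choice, and it yields a barrier in free energy (low modes after Grimme, 1 atm) above the separated molecules at ωB97M-V/def2-TZVP//B3LYP-D3(BJ)/ma-def2-SVP (with p functions on hydrogen) in a conductor-like polarizable continuum model of acetonitrile that comes to 30.9 kcal/mol. The standard state comes at the end of this sequence. The saddle point then stands at a barrier in free energy (harmonic, 1 M) above the separated molecules at ωB97M-V/def2-TZVP//B3LYP-D3(BJ)/ma-def2-SVP (with p functions on hydrogen) in a conductor-like polarizable continuum model of acetonitrile that comes to 27.2 kcal/mol. Its counterpart is a barrier in free energy (low modes after Grimme, 1 M) above the separated molecules at ωB97M-V/def2-TZVP//B3LYP-D3(BJ)/ma-def2-SVP (with p functions on hydrogen) in a conductor-like polarizable continuum model of acetonitrile that comes to 29.0 kcal/mol.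

Where does the step lead? The path ends on a reaction energy in electronic energy between the minima at the two ends of the path at ωB97M-V/def2-TZVP//B3LYP-D3(BJ)/ma-def2-SVP (with p functions on hydrogen) in a conductor-like polarizable continuum model of acetonitrile that comes to -11.9 kcal/mol. The same two minima have a reaction energy in electronic energy between the minima at the two ends of the path at B3LYP-D3(BJ)/ma-def2-SVP (with p functions on hydrogen) in a conductor-like polarizable continuum model of acetonitrile that comes to -18.7 kcal/mol. The step also has a reaction energy in electronic energy between the separate, relaxed molecules of the two sides at ωB97M-V/def2-TZVP//B3LYP-D3(BJ)/ma-def2-SVP (with p functions on hydrogen) in a conductor-like polarizable continuum model of acetonitrile that comes to -8.7 kcal/mol. The blind forecast of -9.0 kcal/mol for the reaction energy in electronic energy between the separate, relaxed molecules of the two sides at ωB97M-V/def2-TZVP//B3LYP-D3(BJ)/ma-def2-SVP (with p functions on hydrogen) in a conductor-like polarizable continuum model of acetonitrile came out 0.3 kcal/mol too low, which counts as a hit.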